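`[Rh+2:5]<-1<-2<-3<-4(<-[n:3]5nc(ccc5-c5ccc(c(F)[cH:4]5)Cl)N5CCC(O)CC5)(<-[c]5([c]1([c-]4([c]2([c]35C)C)C)C)C)[O:1]C(C(C)(C)C)=[O:6]`

The organic partner is a pyridazine sitting on Rh5 through N3, with a chlorofluorophenyl ring on the carbon beside N3 and a hydroxypiperidine, joined through its ring nitrogen, on the carbon beside the other ring nitrogen. You asked what it costs Rh5 to take C4 of that phenyl ring, and this is the step:

`[Rh+2:5]<-1<-2<-3<-4(<-[n:3]5nc(ccc5-c5ccc(c(F)[cH:4]5)Cl)N5CCC(O)CC5)(<-[c]5([c]1([c-]4([c]2([c]35C)C)C)C)C)[O:1]C(C(C)(C)C)=[O:6]>>[Rh+2:5]<-1<-2<-3<-4<-5([c:4]6c(-c7[n:3]1nc(N1CCC(CC1)O)cc7)ccc(Cl)c6F)(<-[c]1(C)[c]5([c]2(C)[c-]3(C)[c]41C)C)<-[O:1]=C([OH:6])C(C)(C)C`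

Coordinates and energies are those of OrbMol v2 (a neural network potential). Arrows in the drawing mark atoms through which ligands lend electrons to the metal, and arrows from neighbouring carbons stand for one side-on hold. The ligands on Rh5 at the start include pentamethylcyclopentadienyl and pivalate. C4 lies on the phenyl ring between the carbon joined to the pyridazine and the carbon bearing fluorine, with chlorine on the carbon after that, and it carries H4. Though it is not drawn, at the start C4 is in contact with Rh5. In kind, the step is a metalation of an aromatic carbon by rhodium, with the proton passed to a bound carboxylate. As drawn, Rh5-C4 and H4-O6 form, and C4-H4 breaks. The start is the form with one arm of the carboxylate free, and the cost of reaching it from the chelate is not counted. The system carries a single positive charge in all, and no counterion was included.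

A forecaster was given the structures, the kind of step and a remark on the starting form, and no number. It saw a cationic rhodium centre held by the electron-rich ring and by N3, with the free oxygen O6 acting as a strong internal base well placed to reach H4. With C4 already touching Rh5, it reasoned that the costly opening of the chelate and the approach of the arene were largely paid for, leaving a modest barrier that came mostly from the loss of aromatic planarity at C4 and the stretch of C4-H4. It judged that the fluorine beside C4 made H4 more acidic and strengthened the growing bond from Rh5 to C4, while the remote chlorine and the electron-poor diazine ring helped a little in the same direction. It gave the tert-butyl group little weight, beyond making pivalate a slightly stronger base. For the product it pictured a metallacycle with neutral pivalic acid held through O1, and the strong bond to an ortho-fluorinated aryl led it to expect mild exothermicity. It took the saddle for a concerted proton transfer, with the bond from Rh5 to C4 nearly formed and C4-H4 substantially stretched, the acidic hydrogen making it slightly early.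

Now the calculation, and follow the metal and carbon first. Rh5-C4 is 2.56 Å in the reactant form, 2.23 Å at the saddle and 2.04 Å in the product form. The guess for Rh5-C4 at the saddle, 2.19 Å, came out 0.04 Å too short. Then follow the proton as it leaves. In the reactant form C4-H4 is 1.10 Å, at the transition state 1.30 Å. On C4-H4 at the saddle the forecaster gave 1.33 Å, which is 0.03 Å too long. The angle C4-H4-O6 measures 165° at the saddle point. H4-O6 runs from 1.35 Å at the saddle point to 0.98 Å in the product form. The oxygen that stays on the metal moves along with all this. At the transition state Rh5-O1 reads 2.08 Å; it is 2.05 Å in the reactant form and 2.16 Å in the product form. The angle O1-Rh5-C4 is 100° at the saddle. The new metallacycle runs through Rh5, N3, the pyridazine carbon, the joining phenyl carbon and C4. The angle N3-Rh5-C4 runs from 76° at the transition state to 78° in the product form.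

Energies come last. OrbMol v2 approximates ωB97M-V/def2-TZVPD, and a small network trained at that level on like steps corrected its electronic energies. Electronic energies include no zero-point energy, while a hydrogen moves in this step. The zero is the first minimum, with gas-phase electronic energy. The step has to cross a 5.6 kcal/mol barrier. The barrier is that of one initial conformer. The forecast of 9.0 kcal/mol for the barrier turned out 3.4 kcal/mol too high. Counted from the start, the final form is 10.7 kcal/mol lower. The guess for the end minus the start, -6.0 kcal/mol, was 4.7 kcal/mol too high. The earlier and later steps of the cycle were left out.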